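`CC[S:2]([CH2:8][CH3:6])=[N:7]C(=O)c1ccncc1`

S2 carries two ethyl groups and a double bond to N7, with no formal charge drawn on either atom. N7 carries a carbonyl group, and the carbonyl carbon sits on a six-membered pyridine ring, at the ring carbon opposite the ring nitrogen. One of the two ethyl groups is the reacting one: C8 is its methylene, bonded to S2 and bearing two hydrogens, and C6 is its methyl end, bearing H6 and two further hydrogens.

The step as drawn: `CC[S:2]([CH2:8][CH3:6])=[N:7]C(=O)c1ccncc1>>[CH2:6]=[CH2:8].CC[S:2][NH:7]C(=O)c1ccncc1`.

The step drawn here, read from left to right, is a syn elimination of a sulfilimine over five centres, the nitrogen taking the beta hydrogen, giving an alkene and a sulfenamide.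

H6 moves from carbon to nitrogen: H6-C6 breaks and H6-N7 forms. C8-S2 breaks in the same step, which takes the two-carbon unit off sulfur. C6-C8 rises to a double bond, and the unit comes away as ethene, `[CH2:6]=[CH2:8]`. The other product is the sulfenamide `CC[S:2][NH:7]C(=O)c1ccncc1`: S2 now bears one ethyl group and a single bond to N7 in place of the double bond, and N7 now bears the former H6 beside its carbonyl group.

On geometries from B3LYP-D3(BJ)/def2-SVP throughout: electronic energies in the gas phase, with barriers from the reactant at its lowest located minimum.

At B3LYP-D3(BJ)/def2-SVP this step's barrier is 26.1 kcal/mol, at ωB97M-V/def2-TZVP 37.3 kcal/mol: a move by +11.2 kcal/mol.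

In its class, 95 steps computed alike, the same change comes to +11.3 kcal/mol in the median and to between +9.9 kcal/mol and +12.2 kcal/mol in eight of ten: this step lies inside that span.

For a next step computed alike, put the ωB97M-V/def2-TZVP barrier at the B3LYP-D3(BJ)/def2-SVP barrier plus the class's median, allowance 1.4 kcal/mol: among the steps counted the allowance covered eight of ten or more.

With no median added, this step's two barriers, 26.1 kcal/mol and 37.3 kcal/mol, are 11.2 kcal/mol apart; once the median is added the distance is 0.1 kcal/mol (the sum: 37.4 kcal/mol): within the allowance.

This step belongs to the 95 steps counted.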